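`C1O[C@H]1[C@@H]1[O:9][CH2:7]1`

Three atoms make up the ring of reacting atoms at the saddle point: the carbon C7 and its two hydrogens, H7a and H7b. The whole step is written `C1O[C@H]1[C@@H]1[O:9][CH2:7]1>>C1O[C@H]1[C@@H]1[O+:9]=[C-:7]1.[H][H]`.

What do the drawn structures say has to happen? In the reactant `C1O[C@H]1[C@@H]1[O:9][CH2:7]1`, C7 is a methylene carbon inside one of the two three-membered ether rings, bonded to O9. C7-H7a breaks, C7-H7b breaks, and H7a-H7b forms. The two hydrogens leave as `[H][H]`. What remains is `C1O[C@H]1[C@@H]1[O+:9]=[C-:7]1`, drawn with a negative formal charge on C7, a positive one on O9, and a double bond between them where the reactant has a single one. The second ether ring is drawn the same on both sides of the arrow.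

At which level were the structures found, and how are the energies counted? Throughout what follows, energies are given in electronic energy at B3LYP-D3(BJ)/def2-SVP in the gas phase, unless something else is named, and a barrier is counted from the minimum at the reactant end of the path.

How high is the climb at the level of the geometries themselves? For the saddle point the calculation gives a barrier of 90.9 kcal/mol in electronic energy above the minimum at the reactant end of the path at B3LYP-D3(BJ)/def2-SVP in the gas phase. For the step as a whole it gives a reaction energy of 71.7 kcal/mol in electronic energy between the minima at the two ends of the path at B3LYP-D3(BJ)/def2-SVP in the gas phase.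

What does the same functional give once its dispersion term is left out? The calculation gives a barrier of 91.4 kcal/mol in electronic energy above the minimum at the reactant end of the path at B3LYP/def2-SVP//B3LYP-D3(BJ)/def2-SVP in the gas phase, and going from B3LYP-D3(BJ)/def2-SVP to B3LYP/def2-SVP//B3LYP-D3(BJ)/def2-SVP, in electronic energy in the gas phase, moves the barrier, counted from the minimum at the reactant end of the path, by 0.5 kcal/mol, which counts as about the same. Beside it stands a reaction energy of 71.3 kcal/mol in electronic energy between the minima at the two ends of the path at B3LYP/def2-SVP//B3LYP-D3(BJ)/def2-SVP in the gas phase.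

What comes of a change of both functional and basis set? The next calculation gives a barrier of 96.7 kcal/mol in electronic energy above the minimum at the reactant end of the path at M06-2X/def2-TZVP//B3LYP-D3(BJ)/def2-SVP in the gas phase. Against the starting value, going from B3LYP-D3(BJ)/def2-SVP to M06-2X/def2-TZVP//B3LYP-D3(BJ)/def2-SVP, in electronic energy in the gas phase, raises the barrier, counted from the minimum at the reactant end of the path, by 5.8 kcal/mol. For the two ends of the path it gives a reaction energy of 71.2 kcal/mol in electronic energy between the minima at the two ends of the path at M06-2X/def2-TZVP//B3LYP-D3(BJ)/def2-SVP in the gas phase.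

And the remaining functional, in that same basis set? Here the calculation gives a barrier of 93.7 kcal/mol in electronic energy above the minimum at the reactant end of the path at ωB97M-V/def2-TZVP//B3LYP-D3(BJ)/def2-SVP in the gas phase, along with a reaction energy of 69.1 kcal/mol in electronic energy between the minima at the two ends of the path at ωB97M-V/def2-TZVP//B3LYP-D3(BJ)/def2-SVP in the gas phase. As for the shift, going from B3LYP-D3(BJ)/def2-SVP to ωB97M-V/def2-TZVP//B3LYP-D3(BJ)/def2-SVP, in electronic energy in the gas phase, raises the barrier, counted from the minimum at the reactant end of the path, by 2.8 kcal/mol.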